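`C/[C:3](=[CH:4]\N)[NH:7][N:6]=O`

Let us write the bookkeeping on the board. N7-C4 forms, C3-N6 forms, and N7-N6 breaks. That is the whole list of connections that are made and lost, and we can read it straight off the two drawings.

The reactant is `C/[C:3](=[CH:4]\N)[NH:7][N:6]=O`. C3 carries a methyl group, is double-bonded to C4, and is bonded to N7. C4 carries an amino group. N7 in turn holds the nitroso nitrogen N6. The product is `C[C:3]1([N:6]=O)[CH:4](N)[NH:7]1`. Here the nitroso group sits on C3, and N7 bridges C3 and C4, so a three-membered ring of two carbons and one nitrogen has closed. C3-C4 drops to a single bond, as the drawings show.

So the nitroso group leaves N7 and arrives on the neighbouring carbon, while N7 reaches across to the other end of what was the double bond. At the saddle point the reacting atoms C3, C4, N7 and N6 form a ring of four atoms. The saddle point and the minima on both sides of it were optimised at B3LYP-D3(BJ)/def2-SVP in the gas phase, and every other level we look at is a single point on those geometries.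

Now the questions. How high is the climb to a saddle point where all of this happens in the same step? What do the other levels give for it? And where does the product end of the path lie?

We need a convention before any energy goes on the board: what follows is electronic energy at B3LYP-D3(BJ)/def2-SVP in the gas phase wherever nothing else is named, with each barrier counted from the minimum at the reactant end of the path.

For the barriers, on the geometries optimised at B3LYP-D3(BJ)/def2-SVP, the saddle point's and those of the minima on both sides, the barrier in electronic energy above the minimum at the reactant end of the path in the gas phase comes to 60.2 kcal/mol at B3LYP-D3(BJ)/def2-SVP, 61.2 kcal/mol at B3LYP/def2-SVP, 63.7 kcal/mol at M06-2X/def2-TZVP and 61.4 kcal/mol at ωB97M-V/def2-TZVP.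

The reaction energies come next, in the same order of levels. At the geometry's own level we find a reaction energy of 17.7 kcal/mol in electronic energy between the minima at the two ends of the path at B3LYP-D3(BJ)/def2-SVP in the gas phase. Leaving the dispersion term off, we have a reaction energy of 18.1 kcal/mol in electronic energy between the minima at the two ends of the path at B3LYP/def2-SVP//B3LYP-D3(BJ)/def2-SVP in the gas phase. Then the calculation returns a reaction energy of 11.5 kcal/mol in electronic energy between the minima at the two ends of the path at M06-2X/def2-TZVP//B3LYP-D3(BJ)/def2-SVP in the gas phase. The fourth entry is a reaction energy of 11.9 kcal/mol in electronic energy between the minima at the two ends of the path at ωB97M-V/def2-TZVP//B3LYP-D3(BJ)/def2-SVP in the gas phase.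

Finally, back to the barrier, each level set against the geometry's own. For this one saddle point, going from B3LYP-D3(BJ)/def2-SVP to B3LYP/def2-SVP//B3LYP-D3(BJ)/def2-SVP, in electronic energy in the gas phase, moves the barrier, counted from the minimum at the reactant end of the path, by 1.0 kcal/mol, which counts as about the same. Next in our order, going from B3LYP-D3(BJ)/def2-SVP to M06-2X/def2-TZVP//B3LYP-D3(BJ)/def2-SVP, in electronic energy in the gas phase, raises the barrier, counted from the minimum at the reactant end of the path, by 3.5 kcal/mol. And for the remaining level, going from B3LYP-D3(BJ)/def2-SVP to ωB97M-V/def2-TZVP//B3LYP-D3(BJ)/def2-SVP, in electronic energy in the gas phase, raises the barrier, counted from the minimum at the reactant end of the path, by 1.2 kcal/mol.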